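`CS/[CH:3]=[CH:9]/[CH:1]=[CH2:2].Fc1cc(F)cc([CH:5]=[O:4])c1`

Start with what sits where. Every diene here carries one group on C3, a reacting carbon, and the rest of the diene stays the same from member to member. The aldehyde `[O:4]=[CH:5]c1cc(F)cc(F)c1` is common to all four: O4 and C5 are its reacting atoms, and C5 bears a hydrogen and a phenyl ring with two fluorines on it. The dienes are `[CH2:2]=[CH:1]/[CH:9]=[CH:3]/SC` for the methylthio member, `[CH2:2]=[CH:1]/[CH:9]=[CH:3]/F` for the fluoro member, `[CH2:2]=[CH:1]/[CH:9]=[CH:3]/C` for the methyl member and `[CH2:2]=[CH:1]/[CH:9]=[CH:3]/C(C)=O` for the acetyl member. Along each diene the chain runs C3, C9, C1, C2. C2 is a bare methylene end, so the varied group stands directly on one reacting carbon and three bonds away from the other.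

By the atom bonded to C3, the four fall into two pairs. The methylthio member puts sulfur there and the fluoro member puts fluorine there, so both have a heteroatom on the reacting carbon. The methyl and acetyl members put carbon there. In the acetyl member that carbon also carries a carbonyl oxygen and a methyl group, so a second double bond sits right next to C9-C3 as drawn.

The reaction, drawn for the methylthio member: `CS/[CH:3]=[CH:9]/[CH:1]=[CH2:2].Fc1cc(F)cc([CH:5]=[O:4])c1>>CS[C@H:3]1[CH:9]=[CH:1][CH2:2][C@H:5](c2cc(F)cc(F)c2)[O:4]1`. The same labelled atoms react in the other three. Two bonds form, C2-C5 and C3-O4. As drawn, C5-O4 drops to a single bond, C9-C3 drops to a single bond, C2-C1 drops to a single bond, and C1-C9 rises to a double bond. In each member the reacting atoms form a ring of six atoms at the transition state. The methylthio, fluoro and methyl members are exo there. The acetyl member is exo and s-cis, with the oxygen of the non-reacting carbonyl group on the same side of its bond to C3 as the double bond C9-C3. In the fluoro product `Fc1cc(F)cc([C@H:5]2[CH2:2][CH:1]=[CH:9][C@H:3](F)[O:4]2)c1`, C3 ends up bonded to both fluorine and O4.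

Now the blind forecast. From the structures one would expect the aldehyde to be the electron-poor partner, with the diene supplying electron density. The forecaster pictured positive character building on the diene fragment and gathering at C3. It reasoned that whatever stabilised a developing cation at C3 would lower the barrier, and that whatever withdrew density from C3 would raise it. The methylthio group was expected to give the lowest barrier, with the lone pair of its sulfur delocalising onto C3. The methyl group should come next as a mild donor. The forecaster judged fluorine ambiguous; it reasoned that the inductive pull on C3 would leave fluorine slightly worse than methyl. The acetyl group should give the highest barrier of the four, since it would pull density out of the diene and pair an electron-poor diene with an electron-poor aldehyde.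

Time for numbers. To fix the convention, the setting, unless another is named: electronic energy, ωB97M-V/def2-TZVP//B3LYP-D3(BJ)/def2-SVP, the gas phase, with a barrier measured from the separated molecules. The blind forecast that the barriers would rise in the order the methylthio member, the methyl member, the fluoro member and the acetyl member holds as far as the calculation tells them apart: in rising order of the barrier in electronic energy above the separated molecules at ωB97M-V/def2-TZVP//B3LYP-D3(BJ)/def2-SVP in the gas phase: the methylthio member, 20.7 kcal/mol; the fluoro member, 22.4 kcal/mol, and the methyl member, 22.4 kcal/mol, about the same; the acetyl member, 26.1 kcal/mol. Between them the calculation spans a range of 5.4 kcal/mol between the lowest and the highest value of the barrier in electronic energy above the separated molecules at ωB97M-V/def2-TZVP//B3LYP-D3(BJ)/def2-SVP in the gas phase in the series.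

Which other quantity moves from member to member along with that climb? Take the energy of the whole reaction. In rising order of the reaction energy in electronic energy between the separate, relaxed molecules of the two sides at ωB97M-V/def2-TZVP//B3LYP-D3(BJ)/def2-SVP in the gas phase: the fluoro member, -34.3 kcal/mol; the methylthio member, -28.3 kcal/mol; the methyl member, -25.9 kcal/mol; the acetyl member, -23.4 kcal/mol. Does the reaction energy go along with the barrier here? Among the four members, in four of the five pairs that differ in both, the lower barrier in electronic energy above the separated molecules at ωB97M-V/def2-TZVP//B3LYP-D3(BJ)/def2-SVP in the gas phase goes with the lower reaction energy between the separate, relaxed molecules of the two sides, in the other one with the higher.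

Next come the distances at the transition state, and C2-C5 is the one to ask about. In rising order of the length of C2-C5 at the transition state: the methylthio member, 1.97 Å; the acetyl member, 2.03 Å; the methyl member, 2.08 Å; the fluoro member, 2.13 Å. And the C2-C5 distance: does it go along with the barrier? Among the four members, in three of the five pairs that differ in both, the lower barrier in electronic energy above the separated molecules at ωB97M-V/def2-TZVP//B3LYP-D3(BJ)/def2-SVP in the gas phase goes with the shorter C2-C5 distance at the transition state, in the other two with the longer: the two do not go one way together.

Now the C3-O4 side of the forming ring. The optimised structures have a C3-O4 distance of 2.10 Å at the transition state of the methylthio member and a C3-O4 distance of 1.96 Å at the transition state of the fluoro member. The remaining two members come with a C3-O4 distance of 1.99 Å at the transition state of the methyl member and a C3-O4 distance of 2.00 Å at the transition state of the acetyl member.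

Lengths say where the atoms are; bond orders say how far each bond has come. A note on the scale: the bond orders are of Wiberg's kind, in the IAO basis, at B3LYP-D3(BJ)/def2-SVP. How evenly do the two new bonds change across the series? In rising order of the synchronicity at the transition state: the methylthio member, 0.73; the acetyl member, 0.89, and the fluoro member, 0.91, and the methyl member, 0.91, about the same.

The methylthio member gets a closer look. At the transition state of the methylthio member, C3-O4 is less advanced than C2-C5. In numbers, C2-C5 has made 53% of its change in bond order at the transition state of the methylthio member, and C3-O4 has made 31% of its change in bond order.

Last item for these notes: where each transition state sits on the path. On average the two forming bonds stand at 42% of their change in bond order, and the transition state of the methylthio member is central. On average the two forming bonds stand at 40% of their change in bond order at the transition state of the fluoro member, and the transition state of the fluoro member is early. Turning to the two members with carbon on C3, on average the two forming bonds stand at 43% of their change in bond order at the transition state of the methyl member, and the transition state of the methyl member is central. Then on average the two forming bonds stand at 45% of their change in bond order at the transition state of the acetyl member, and the transition state of the acetyl member is central.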